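Study notes on one step, structures as drawn: `Fc1c(OC)c(C(=O)NC[C@H]2N(CC)CCC2)[c:1]([O-:7])c(Br)c1.[CH3:5][Br:6]>>c1(C(NC[C@@H]2CCCN2CC)=O)c(OC)c(cc(Br)[c:1]1[O:7][CH3:5])F.[Br-:6]`. O7 sits on ring carbon C1 and carries the formal negative charge. One ring neighbour of C1 bears bromine and the other bears the amide carbonyl. Next around the ring from the amide carbon come the methoxy group and then the fluorine. C5 is a methyl carbon with Br6 as its only non-hydrogen neighbour. O7-C5 forms and C5-Br6 breaks.

In kind, the step is a substitution of halide by an aryloxide.

The forecaster reasoned that the barrier would depend mainly on how available the charge on O7 would be. The forecaster judged O7 a poor nucleophile for an anion, since its charge should spread into the ring and be drawn off by the amide carbonyl, the bromine and the fluorine. The forecaster assumed that the amide hydrogen on nitrogen would be held close to O7. That stabilisation should be partly lost as charge moved onto the departing bromide. Both effects should raise the barrier above what a simple phenoxide would face. The forecaster reasoned that the step would be only moderately exothermic. The transition state should therefore be fairly central. There, O7-C5 should be well beyond a normal ether bond, and C5-Br6 should be clearly stretched.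

Now the geometry. The computation finds C5-Br6 of length 1.95 Å at the start of the path. The saddle point shows an O7-C5 distance of 2.00 Å and C5-Br6 at 2.40 Å in the transition structure. The guess of 2.00 Å for O7-C5 came out right to the printed digit. For the leaving side, the guess of 2.35 Å for C5-Br6 lay 0.05 Å too short. Beside these stands O7-C5 measuring 1.44 Å at the path's end.

Charges and Wiberg bond orders were taken from GFN2-xTB. The bonds at issue carry a bond order of 0.31 for O7-C5 at the saddle, a bond order of 0.59 for C5-Br6 and a bond order of 1.31 for C1-O7.

Which partner gives up electrons? The substrate has given up charge at the saddle point, and the bromomethane has taken up charge at the transition state.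

Last question: how high is the climb?

The origin of both geometries and energies is OrbMol v2 (a neural network potential).

Counting starts at the complex of the two partners, in gas-phase electronic energy, save where noted.

The step costs a barrier of 18.9 kcal/mol. The blind forecast of 18.0 kcal/mol for the barrier came out 0.9 kcal/mol too low. The path started from one starting conformer. The potential was built to copy ωB97M-V/def2-TZVPD.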